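`CO[C:5]1=[CH:8][C@H:3](c2ccccc2)[S:6](=O)(=O)[CH2:2]1>>CO[C:5](/[CH:8]=[CH:3]/c1ccccc1)=[CH2:2].O=[S:6]=O`

`O=C[C:5]1=[CH:8][C@@H:3](c2ccccc2)[S:6](=O)(=O)[CH2:2]1>>O=C[C:5](/[CH:8]=[CH:3]/c1ccccc1)=[CH2:2].O=[S:6]=O`

The pair shown is made of two reactions of a single class: from left to right as drawn, a cheletropic loss of sulfur dioxide from a 3-sulfolene to a diene each time.

In both the methoxy member and the formyl member, the left-hand side is one molecule and the right-hand side is two. On the left stands a five-membered ring holding a sulfur atom with two oxygen atoms on it. Within that ring, S6 is bonded to C2, a methylene carbon, and to C3, which bears a phenyl group; C5 and C8 are joined by the ring's carbon-carbon double bond, with C8 bonded to C3 and C5 bonded to C2. On the right stand sulfur dioxide, made up of S6 and its two oxygen atoms, and an open-chain diene with its carbons in the sequence C2, C5, C8, C3. Both C3-S6 and C2-S6 break. C3-C8 rises to a double bond, C5-C2 rises to a double bond, and C8-C5 drops to a single bond. One group separates the two members: C5 carries a methoxy group in the methoxy member, bonded through its oxygen, and a formyl group in the formyl member, bonded through its carbon. On the left-hand side this group sits on C5, an atom of the C8-C5 double bond, next to C2 and with no bond to S6. On the right-hand side it sits on the same atom, now the inner carbon of the diene, between the C5-C2 double bond and the C8-C5 single bond.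

Structures are not part of the comparison: reactants and products are the gas-phase ones in both media; a difference of 1.0 kcal/mol or less is too close to call; above that, the lower reaction energy is the more negative or less positive one; right-hand side less left-hand side, taken between the separate, relaxed molecules of the two sides: that is either member's reaction energy; the four reaction energies are electronic energies, computed at B3LYP-D3(BJ)/def2-SVP.

Taken in the gas phase, the reaction energy is 4.4 kcal/mol in the methoxy member's case and 5.5 kcal/mol in the formyl member's: a difference of 1.1 kcal/mol, and the methoxy member lies lower.

For the reaction energy in a conductor-like polarizable continuum model of toluene the calculation returns 5.8 kcal/mol for the methoxy member and 7.3 kcal/mol for the formyl member: the methoxy member is lower in reaction energy by 1.5 kcal/mol.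

Run the formyl member's reaction forwards and the methoxy member's backwards, on paper: the energy of that exchange is the formyl member's reaction energy less the methoxy member's.

The methoxy member's reaction energy shifts by +1.4 kcal/mol between the gas phase and the conductor-like model of toluene; the formyl member's shifts by +1.8 kcal/mol; that takes the difference from +1.1 kcal/mol to +1.5 kcal/mol: a change of 0.4 kcal/mol.

For 365 pairs from 285 reactions of the class, signs aside, the median is 1.7 kcal/mol for a reaction energy's shift and 0.2 kcal/mol for a difference's change, and 0.5 kcal/mol bounds the change in eight pairs out of ten; a lower member can be named in the gas phase in 269 pairs: in the conductor-like model of toluene the same member is lower in 262, the other in none, and the call is too close in 7; this pair was itself counted.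

In the case of one more pair from this class, carry the difference in the gas phase over unchanged; eight times out of ten the difference in the conductor-like model of toluene lies within 0.5 kcal/mol of that; the ranking is kept in 262 of 269 ranked pairs; for a single reaction energy the median shift is 1.7 kcal/mol, two times the difference's 0.2 kcal/mol or more; the counts compare one setting with the other and give no verdict on the continuum model.

For this pair the rule is off by 0.4 kcal/mol, a miss within the 0.5 kcal/mol that covers eight pairs in ten; the methoxy member stays the lower member, in the gas phase and in the conductor-like model of toluene.

How often such an estimate holds was counted on some computed cases of the class; for further cases it may hold less often.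

B3LYP-D3(BJ)/def2-SVP puts the gas-phase reaction energies too low: on the same geometries ωB97M-V/def2-TZVP gives +14.2 kcal/mol for the methoxy member and +15.5 kcal/mol for the formyl member.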